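`[C:5]([NH:6][c:2]1c(-c2cc(Cl)ccc2)cccc1)(=[O:3])[CH2:1]C1CCNCC1`

The part that moves is the bond C5-N6, which joins the carbonyl carbon to the amide nitrogen in this molecule: `[C:5]([NH:6][c:2]1c(-c2cc(Cl)ccc2)cccc1)(=[O:3])[CH2:1]C1CCNCC1`. What happens here is a turn about the carbon-nitrogen bond in an N-aryl amide. On C5 sit O3 and the methylene C1, and C1 leads on to a piperidine ring, attached at the carbon opposite the ring nitrogen. On N6 sit H6 and C2, a carbon of a benzene ring. The carbon beside C2 carries a second benzene ring, with a chlorine in the meta position. Behind both energies and geometries stands OrbMol v2, which is a neural network potential.

The drawing leaves several things open. Which group on N6 faces O3 at each end of the turn? What path do H6 and C2 take around the axis? Does the nitrogen fold on the way over? Does the axis stretch, and what do the bonds beside it do? Do the groups hanging from the amide stay still? What does the trip cost?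

Start with the two ends. In the first minimum C2 stands on the side of O3, and in the second minimum H6 does. At the transition state both groups on N6 lean toward O3, one on each face of the carbonyl plane. The torsion O3-C5-N6-H6 moves from about 180° through 68° at the saddle to about 10°. The torsion O3-C5-N6-C2 runs from about 5° in the first minimum to -63° at the transition state and to about 165° in the second minimum. The total of the bond angles around N6 moves from 360° through about 340° at the saddle point to 356°. In the first minimum C5-N6 is 1.37 Å, at the saddle point 1.45 Å, in the second minimum 1.38 Å. C5-O3 passes from 1.22 Å in the first minimum to 1.20 Å in the transition state and to 1.22 Å in the second minimum. C5-C1 passes from 1.52 Å in the first minimum to 1.50 Å in the transition structure and to 1.51 Å in the second minimum. The group joined through C5-C1 turns as well, and the group joined through N6-C2 turns as well. OrbMol v2 imitates ωB97M-V/def2-TZVPD.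

That leaves the energies. Barriers count from the first minimum, as gas-phase electronic energy. Getting over the top costs a barrier of 15.9 kcal/mol. The barrier rests on one starting conformer. The step ends 3.5 kcal/mol above its start. The molecule then faces a return barrier of 12.4 kcal/mol. Only one of the two ways over the top was computed.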